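The groups at the reacting atoms can be read straight from the drawing: `N#CC[C:1]#[N+:6][S-:7].CO/[CH:2]=[CH:4]/C=O>>CO[C@@H:2]1[C:1](CC#N)=[N:6][S:7][C@H:4]1C=O`. In the first molecule, C1 carries a methylene group, and that methylene carbon carries a cyano group, so a cyanomethyl group sits on C1. C1 is joined by a triple bond to N6, which bears a formal positive charge. N6 is bonded to S7, which bears a formal negative charge and carries no other group. In the second molecule, C2 and C4 are joined by a double bond. C2 carries a methoxy group and one hydrogen, with the methoxy oxygen attached directly to it. C4 carries a formyl group and one hydrogen, with the formyl carbon attached directly to it. The two alkene carbons therefore bear different groups, and the two ends of the nitrile sulfide are different atoms, a carbon and a sulfur.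

The step drawn here, read from left to right, is a 1,3-dipolar cycloaddition of a nitrile sulfide to an alkene.

Two bonds form and none breaks. C1-C2 is a new bond, joining the carbon end of the nitrile sulfide to the methoxy-bearing carbon. S7-C4 is a new bond, joining the sulfur end to the formyl-bearing carbon. C2-C4 drops to a single bond. C1-N6, drawn as a triple bond in the nitrile sulfide, stands as a double bond in the product. The formal charges on N6 and S7 are absent from the product as drawn.

The product is a five-membered ring of three carbons, one nitrogen and one sulfur, with a carbon-nitrogen double bond in it. Around that ring, the carbon bearing the cyanomethyl group lies between the nitrogen and the carbon bearing the methoxy group, and the carbon bearing the formyl group lies between the methoxy-bearing carbon and the sulfur. The cyano group and the formyl group appear unchanged in the product. C2 and C4 each keep their hydrogen and are drawn as stereocentres with defined configuration. All of this concerns connectivity and formal charge alone. The transition state of the calculation has the formyl group's carbonyl turned s-cis to the reacting C2-C4 double bond.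

How far a bond has come means the share that it has made of its change in Wiberg bond order between the path's two ends; energies are electronic, at B3LYP-D3(BJ)/def2-SVP, in the gas phase, counted from the complex of the two partners. 14.6 kcal/mol is the barrier, -25.9 kcal/mol the reaction energy. The saddle point in numbers: C1-C2 2.10 Å (bond order 0.35) and S7-C4 2.78 Å (bond order 0.22). 30%: so far, on the mean, the two forming bonds have come at the saddle point; over 410 steps of the class, computed alike, the median is 27%, and the middle eight tenths run from 22% to 32%: this step lies inside that span. Up to a reaction energy of -33.6 kcal/mol, their median, these steps make up the more downhill half, with saddle points at a median of 26%; the other half at 29%: in this class the bonds have come less far at the saddle points of the more downhill steps; this step is of the less downhill half. Beside two other classes computed alike, from the most downhill on, each with its median reaction energy and the median of how far the bonds have come at its saddle points: this step's own class, 410 steps: -33.6 kcal/mol, 27%; 165 steps of the kind a hetero-Diels-Alder reaction of a heterodiene with an alkene: -29.0 kcal/mol, 35%; 34 steps of the kind a Nazarov cyclisation: -2.8 kcal/mol, 45%. A next step of this step's class has 5 points to allow for around the class's median: eight of ten or more of its steps keep within that; less far the more downhill that next step is. With the geometries unchanged, a better level, ωB97M-V/def2-TZVP, gives this step a reaction energy of -37.6 kcal/mol. At ωB97M-V/def2-TZVP the median reaction energy for this step's class would be about -44 kcal/mol in place of -33.6 kcal/mol.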